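The bonds that have to be made and broken are read from the labelled reaction `O=[C:4]1[CH2:8][C@@H:5](c2cccc(F)c2)[CH2:1]1>>O=[C:4]=[CH2:8].Fc1cccc([CH:5]=[CH2:1])c1`. As drawn, from left to right, this step is a [2+2] cycloreversion of a cyclobutanone to a ketene and an alkene. The reactant `O=[C:4]1[CH2:8][CH:5](c2cccc(F)c2)[CH2:1]1` is a ketone whose ring holds four carbon atoms. In the labelled drawing C4 is the carbonyl carbon, C8 and C1 are the methylene groups joined to it, and C5, the ring atom opposite C4, carries a meta-fluorophenyl group and one hydrogen. Two bonds break, C8-C5 and C1-C4. These two bonds share no atom: they are opposite edges of the ring, and each of the four ring atoms is an end of exactly one of them. The drawing shows no new bond between atoms that were not already joined. The two remaining ring bonds are the ones whose drawn order changes: C8-C4 rises to a double bond, and C5-C1 rises to a double bond. The product side has two molecules. One is the ketene `[CH2:8]=[C:4]=O`, in which C4 carries two double bonds, one to oxygen and one to C8, and C8 is a methylene end. The other is the alkene `[CH2:1]=[CH:5]c1cccc(F)c1`, a fluorostyrene whose vinyl group is C5 and C1, with C1 as its methylene end. Energies, geometries and harmonic frequencies alike come from B3LYP-D3(BJ)/def2-SVP, gas phase; both reaction energies are taken between the separate, relaxed molecules of the two sides, the reactant side's energy being taken off the product side's; in this class one molecule becomes two. In electronic energy the reaction energy is 23.7 kcal/mol, with zero-point energy 19.3 kcal/mol: this step's correction comes to -4.4 kcal/mol. The correction is a change in zero-point energy, the energy that every vibration keeps even at absolute zero: one molecule ends as two, so some vibrations have turned into free motion, and the product side holds less zero-point energy. Across all classes, over 8,144 computed steps in which one molecule becomes two (none larger than 24 non-hydrogen atoms), around a median of -3.8 kcal/mol, four in five of the corrections lie from -5.0 kcal/mol to -2.4 kcal/mol; a step of an unknown class can go by this: take 3.8 kcal/mol off its electronic reaction energy, give or take 1.4 kcal/mol. Among 53 counted steps of this class the median correction is -4.6 kcal/mol; -5.0 kcal/mol to -4.4 kcal/mol holds four in five; the step told here stands at the upper end of that range. For a further step of the class: take 4.6 kcal/mol off its electronic reaction energy to obtain the one with zero-point energy; margin 0.4 kcal/mol, as far as that range reaches from the median; the two margins come from how far the corrections scatter; the error of the level itself is in neither. Worked on this step, the rule by the count of molecules gives 19.9 kcal/mol; computed: 19.3 kcal/mol; 0.6 kcal/mol apart, inside the count's margin of 1.4 kcal/mol. The class's rule, worked likewise: 23.7 kcal/mol less 4.6 kcal/mol gives 19.1 kcal/mol, 0.2 kcal/mol from the computed 19.3 kcal/mol, inside the class's margin of 0.4 kcal/mol; the nearer estimate is the class's.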